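`C/[N+:8]([O-:7])=[CH:2]/c1ccccc1Cl.N#C[C:9]#[C:1]C#N`

A methyl group sits on N8 and an ortho-chlorophenyl group on C2 of the nitrone, and a cyano group sits on each of the alkyne carbons C1 and C9: `C/[N+:8]([O-:7])=[CH:2]/c1ccccc1Cl.N#C[C:9]#[C:1]C#N>>C[N:8]1[O:7][C:1](C#N)=[C:9](C#N)[C@H:2]1c1ccccc1Cl`. The step drawn here, read from left to right, is a 1,3-dipolar cycloaddition of a nitrone to an alkyne. The nitrone carries the chain C2, N8, O7: C2 is double-bonded to N8, and O7 is singly bonded to N8. N8 bears a formal positive charge and O7 a formal negative charge, and the molecule as a whole is neutral. Besides the aryl group, C2 bears one hydrogen atom, and the aryl ring holds its chlorine atom on the ring carbon next to the one attached to C2. The alkyne is an unbranched chain of six atoms with three triple bonds: a carbon-nitrogen triple bond at each end and C9-C1 in the middle. Exchanging C1 and C9 returns the same molecule, and the two ways of joining the ends of the nitrone to the alkyne give one and the same constitution. Two bonds form: C2-C9 joins the carbon end of the nitrone to one alkyne carbon, and O7-C1 joins the oxygen end to the other. The C2-N8 double bond drops to a single bond, and the C9-C1 triple bond drops to a double bond. The product contains a new five-membered ring, with no formal charges on N8 and O7. In it, C1 bears O7 and a cyano group, C9 bears C2 and a cyano group, and N8 bears the methyl group. C2 now carries four different groups and is a stereocentre, drawn as one enantiomer. Both barriers count from the separated molecules, at B3LYP-D3(BJ)/def2-SVP, with geometries and harmonic frequencies of that level, as ideal gases at 298.15 K and 1 atm each; in this class two molecules meet at the saddle point. The Gibbs free energy of activation is the electronic barrier plus the changes in zero-point energy and thermal enthalpy, plus the entropy term, which is minus the temperature times the change in entropy. In electronic energy 3.8 kcal/mol, in free energy 15.5 kcal/mol: this reaction's correction comes to +11.7 kcal/mol. The entropy term alone comes to +11.5 kcal/mol: at the saddle point two molecules move as one unit, and free motion has turned into vibration. Four in five of 201 counted reactions of the class show a correction from +12.0 kcal/mol to +14.2 kcal/mol, median +13.1 kcal/mol; here it lies under that range. A margin of 1.1 kcal/mol around the electronic barrier plus 13.1 kcal/mol took in at least four in five of these reactions: keep it for a further reaction. Here: 3.8 kcal/mol plus 13.1 kcal/mol makes 16.9 kcal/mol, against 15.5 kcal/mol computed: 1.4 kcal/mol apart, outside the margin.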